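The forecaster could see the drawn structures, the bonds that change, the level, the medium and the question asked, and it could see no number of the calculation. The reaction as drawn is `COc1cccc(N2[CH2:6][CH:5]=[CH:9][CH2:4]2)c1>>COc1cccc(-n2[cH:6][cH:5][cH:9][cH:4]2)c1.[H][H]`. The step drawn here, read from left to right, is a loss of dihydrogen from a five-membered ring (a 1,4-elimination across the ring). Read off the drawing, the ring nitrogen is bonded to C6, to C4 and to an aryl ring that bears a methoxy group. C6 carries H6, C4 carries H4, and C5 and C9 share the double bond of the ring. H6-C6 and C4-H4 break, and H6-H4 forms. The products are a pyrrole whose nitrogen keeps its aryl ring, and dihydrogen.

The forecaster reasoned that the step should be hard to climb. It argued that H6-C6 and C4-H4 would have to stretch while H6-H4 would only begin to pay back. The forecaster judged that the barrier should lie below that of a carbocyclic analogue. It reasoned that the product would be reached with less reorganization of the ring and that the nitrogen lone pair would assist the developing conjugation. The forecaster expected H6-C6 and C4-H4 to be stretched beyond their normal length. It expected H6-H4 to be close to a formed molecule yet still elongated. The forecaster reasoned that breaking and making should both have gone some way with neither complete. It also assumed that the ring would still be short of flattening into the product. The forecaster concluded that the transition state should be central.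

Now the calculation. Its saddle point has a single imaginary frequency of 1679i cm-1, and the path runs in one stage. The first question is the distance between the two departing hydrogens. The released dihydrogen has H6-H4 measuring 0.76 Å at the product end of the path, and the saddle point has H6-H4 measuring 1.11 Å at the transition state. The forecast of 0.98 Å for H6-H4 came out 0.13 Å too short.

Next come the bonds to carbon. The reactant has H6-C6 measuring 1.11 Å at the reactant end of the path, and the saddle point has H6-C6 measuring 1.49 Å at the transition state. The forecast of 1.47 Å for H6-C6 came out 0.02 Å too short, which counts as a hit. At the other ring carbon, the reactant has C4-H4 measuring 1.11 Å at the reactant end of the path. H6-C6 at the transition state, 1.49 Å, and C4-H4, 1.50 Å, are about the same. In the motion across the saddle point, of the stretching of the three forming and breaking bonds in the imaginary mode, H6-H4 makes up 58%, and of the stretching of the three forming and breaking bonds in the imaginary mode, H6-C6 makes up 21%.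

How high is the climb to this structure? Unless something else is named, barriers are counted from the minimum at the reactant end of the path and given in free energy (harmonic, 1 atm), in the gas phase, at ωB97M-V/def2-TZVP//B3LYP-D3(BJ)/def2-SVP. Between the two ends of the path stands a 0.9 kcal/mol reaction energy in free energy (harmonic, 1 atm) between the minima at the two ends of the path at ωB97M-V/def2-TZVP//B3LYP-D3(BJ)/def2-SVP in the gas phase. For a polar continuum, going from the gas phase to the SMD (solvation model based on density) continuum model of acetonitrile at B3LYP-D3(BJ)/def2-SVP, in electronic energy, moves the barrier, counted from the reactant at its lowest located minimum, by 0.2 kcal/mol: the two values count as about the same. On the geometries optimised at B3LYP-D3(BJ)/def2-SVP, the saddle point's and those of the minima on both sides, the barrier in free energy (harmonic, 1 atm) above the minimum at the reactant end of the path in the gas phase comes to 49.6 kcal/mol at B3LYP-D3(BJ)/def2-SVP, 53.1 kcal/mol at B3LYP/6-31G(d), 48.5 kcal/mol at PBE0-D3(BJ)/def2-TZVP, 52.9 kcal/mol at ωB97X-D/def2-TZVP and 50.9 kcal/mol at ωB97M-V/def2-TZVP. The blind forecast of 41.0 kcal/mol for the barrier in free energy (harmonic, 1 atm) above the minimum at the reactant end of the path at ωB97M-V/def2-TZVP//B3LYP-D3(BJ)/def2-SVP in the gas phase came out 9.9 kcal/mol too low.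

What remains is the electronic state of the saddle point, and how far each bond has come there. Bond orders are Wiberg bond orders in the IAO basis and charges are IAO charges, at B3LYP-D3(BJ)/def2-SVP. The first departing hydrogen goes from 0.12 e on H6 at the reactant end of the path to -0.01 e on H6 at the transition state. Its partner goes from 0.12 e on H4 at the reactant end of the path to -0.01 e on H4 at the transition state. The carbon that loses H6 goes from -0.13 e on C6 at the reactant end of the path to -0.08 e on C6 at the transition state, and the carbon that loses H4 goes from -0.13 e on C4 at the reactant end of the path to -0.09 e on C4 at the transition state.

Inside the ring, the carbon framework shows C6-C5 with a bond order of 1.21, C9-C4 with a bond order of 1.21 and C5-C9 with a bond order of 1.67. For the bonds that break, the bond order of H6-C6 at the transition state, 0.49, and that of C4-H4, 0.48, are about the same. The bond that forms stands at H6-H4 with a bond order of 0.39 at the transition state. Along the path C4-H4 and H6-C6 change together. H6-C6 has covered 47% of the way to its product bond order at the transition state, and C4-H4 has covered 48% of the way to its product bond order. H6-H4 has covered 39% of the way to its product bond order. The three forming and breaking bonds have made 45% of their change in bond order on average. The blind forecast that the transition state would be central holds: the transition state is central.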